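`[N-:9]=[N+:3]=[O:6].COC[CH:1]=[C:5](C)C>>COC[C@@H:1]1[O:6][N:3]=[N:9][C:5]1(C)C`

`[N-:9]=[N+:3]=[O:6].CC(C)(C)O[CH:1]=[C:5](C)C>>CC(C)(C)O[C@@H:1]1[O:6][N:3]=[N:9][C:5]1(C)C`

As drawn, from left to right, either reaction is a 1,3-dipolar cycloaddition of nitrous oxide to an alkene.

Both reactions share one partner, nitrous oxide, a chain of three atoms, N9, N3 and O6, drawn with a formal negative charge on N9 and a formal positive charge on N3. Both also share the alkene core: C1 doubly bonded to C5, with two methyl groups on C5 and one hydrogen on C1. In each reaction two new bonds form, O6-C1 and N9-C5, so the oxygen end of the chain adds to C1 and the terminal nitrogen to C5. The C1-C5 bond drops to a single bond and the O6-N3 bond drops to a single bond; no bond is drawn as breaking. The one change lies in the group on C1, an atom that gains a bond. In the methoxymethyl member C1 carries a methylene carbon, which is joined to the oxygen of a methoxy group. In the tert-butoxy member C1 carries an oxygen directly, and that oxygen is joined to a tert-butyl group. Each product is a ring of five atoms, running C1, O6, N3, N9, C5 and back to C1, with the two methyl groups still on C5 and the varied group still on C1.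

Both levels use one set of geometries, optimised at B3LYP-D3(BJ)/def2-SVP; at 1.0 kcal/mol or less a gap counts as too close to call; both members' barriers are counted from the separated molecules; electronic energy and the gas phase apply to every barrier here. At B3LYP-D3(BJ)/def2-SVP, the methoxymethyl member has a barrier of 23.5 kcal/mol and the tert-butoxy member one of 19.5 kcal/mol, a gap of 4.0 kcal/mol with the tert-butoxy member as the lower. The barriers at B3LYP-D3(BJ)/def2-TZVP are 27.5 kcal/mol for the methoxymethyl member and 22.9 kcal/mol for the tert-butoxy member; the tert-butoxy member's is the lower by 4.6 kcal/mol. With the change of level the methoxymethyl member's barrier moves by +4.0 kcal/mol and the tert-butoxy member's by +3.4 kcal/mol; the gap, the tert-butoxy member's barrier less the methoxymethyl member's, goes from -4.0 kcal/mol to -4.6 kcal/mol: a move of 0.6 kcal/mol. With 214 pairs of 201 reactions of this class counted, 3.3 kcal/mol is the median size of a barrier's move and 0.2 kcal/mol that of a gap's; eight of ten gaps move by 0.5 kcal/mol or less; counted over the 120 pairs whose gap is called at B3LYP-D3(BJ)/def2-SVP: the same order at B3LYP-D3(BJ)/def2-TZVP in 111, the other order in none, too close to call in 9; the count takes in this pair too. For a further pair of this class, the gap at B3LYP-D3(BJ)/def2-TZVP is usually found within 0.5 kcal/mol of the gap at B3LYP-D3(BJ)/def2-SVP; a single barrier is another matter: its median move, 3.3 kcal/mol, is at least twice the gap's, 0.2 kcal/mol; these numbers are on the change of level alone, not on how true either level is. With 0.6 kcal/mol, the move of this pair's gap lies beyond the allowance of 0.5 kcal/mol; the pair's order holds: the tert-butoxy member has the lower barrier at B3LYP-D3(BJ)/def2-SVP and at B3LYP-D3(BJ)/def2-TZVP.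

How often such an estimate holds was counted on some computed cases of the class; for further cases it may hold less often.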